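The step under discussion is drawn as `c12c(cc(O[C:7]3O[C@H]([C@@H]([C@@H](O)C3)NC(C(C)C)=O)[C@@H]([C@H](O)CO)O)cc2)oc(cc1C)=O.O=C(OC)[CH:9]=[CH2:8]>>c1(ccc2c(cc(=O)oc2c1)C)O[C@:7]1(C[C@@H]([C@H]([C@@H](O1)[C@@H]([C@@H](CO)O)O)NC(C(C)C)=O)O)[CH2:8][CH:9]C(=O)OC`. In the substrate, C7 is the radical carbon and bears no hydrogen; its three neighbours are the ring oxygen, the aryloxy oxygen and a ring methylene. The ring carbon beyond that methylene carries a hydroxyl group, and the amide nitrogen and the polyhydroxy side chain stand on ring carbons further round. In the methyl acrylate, C8 is the terminal methylene, and C9 carries one hydrogen and the ester group. What happens here is an attack of a carbon radical on an alkene bearing an acceptor group. One bond forms, C7-C8, and the drawing shows none that breaks. C8-C9 turns into a single bond in the product, where C9 is the radical carbon, next to the ester group.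

Three matters stay open in the drawing. How far apart are C7 and C8 in the transition structure? How much has the alkene bond stretched there? And what does the step cost in energy?

The optimised structures have C7-C8 at 2.23 Å in the transition state and C7-C8 measuring 1.55 Å at the end of the path. For the alkene bond, the calculation yields a C8-C9 separation of 1.33 Å at the path's start, C8-C9 measuring 1.36 Å in the transition structure and C8-C9 measuring 1.48 Å at the path's end.

The energies come next, and their convention needs stating: the zero is the complex of both partners, in gas-phase electronic energy. The source of the coordinates and energies is OrbMol v2, which is a neural network potential. How high is the climb to the transition state? The addition faces a 7.6 kcal/mol barrier. And where does the step finish? Its balance is a -18.3 kcal/mol reaction energy, between the two end minima. The start is one located arrangement of the partners, in one conformer, which need not be the lowest. The potential was fitted to ωB97M-V with def2-TZVPD.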